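Which bonds are made and broken in the step `C[C@@H:1]([F:5])[CH2:7][SiH3:8]>>C[CH:1]=[CH2:7].[F:5][SiH3:8]`, and what is each molecule on its two sides?

The step drawn here, read from left to right, is a four-centre beta-elimination of a 2-substituted ethylsilane.

Si8-F5 forms, while Si8-C7 and C1-F5 break. C7-C1, a single bond in the reactant, rises to a double bond in the alkene product. The reactant `C[C@@H:1]([F:5])[CH2:7][SiH3:8]` is a fluoroalkylsilane. Its C1 is a stereocentre of specified configuration and carries F5, one hydrogen and a methyl group. C7 is a methylene carbon bonded to Si8, and Si8 belongs to a silyl group with three hydrogens. The product side holds two molecules. One is propene, `[CH2:7]=[CH:1]C`, in which C1 and C7 are the two alkene carbons and the stereocentre at C1 is gone. The other is fluorosilane, `[F:5][SiH3:8]`, in which Si8 carries F5 in place of C7.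

The class is one in which one molecule becomes two; the level is B3LYP-D3(BJ)/def2-SVP in the gas phase, for geometries and harmonic frequencies too; both reaction energies are differences between the separate, relaxed molecules of the two sides, product side less reactant side; each species counts as an ideal gas at 1 atm, 298.15 K. For this step the calculation gives a reaction energy of -5.8 kcal/mol in electronic energy and of -19.1 kcal/mol in free energy: its correction is -13.3 kcal/mol. By itself the entropy term is -11.3 kcal/mol: each of the two products has translation and rotation of its own, where the one reactant had a single share; beside the entropy term stands -2.0 kcal/mol of zero-point energy and thermal enthalpy. Across all classes, over 8,144 computed steps in which one molecule becomes two (none larger than 24 non-hydrogen atoms), the middle one of the corrections is -15.1 kcal/mol; four in five stay between -17.1 kcal/mol and -13.3 kcal/mol; for a step whose class is not counted, that gives: electronic reaction energy less 15.1 kcal/mol, margin 2.0 kcal/mol. That margin comes from the steps counted, most of which lose a small molecule, and does not hold for every class: many steps that split a molecule take off about 18 kcal/mol. The 158 steps counted for this class have their median correction at -13.3 kcal/mol, and four in five of the corrections lie between -14.4 kcal/mol and -12.7 kcal/mol; the step told here stands inside that range. The reaction energy in free energy of a further step of this class is estimated by its electronic reaction energy less 13.3 kcal/mol, the margin being 1.1 kcal/mol, as far as that range reaches from the median; a margin here is on the correction alone, not on the reaction energy's own accuracy. For this step the coarser estimate is -20.9 kcal/mol, the computed value -19.1 kcal/mol: 1.8 kcal/mol away, inside the coarser rule's margin of 2.0 kcal/mol. The class's rule on this step: -5.8 kcal/mol less 13.3 kcal/mol gives -19.1 kcal/mol, which is the computed value to the tenth; here the class's rule comes nearer.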